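Every bond in these two molecules stays in place on both sides of the step, and start and end are drawn alike, which is where I begin with your question of how much it costs to swing one ring past the other. Here is the first, compound P: `C[N:7](C)[c:4]1ccc[cH:6][c:8]1-[c:2]1[cH:1]ccc2[nH]c(C(=O)NC[C@@H](N)C(=O)O)c[c:3]21`. Here is the second, compound Q: `C[O:12][c:10]1cc(S(=O)(=O)N2CCCCC2)c[cH:15][c:9]1-[n:14]1[c:13]2c(n[cH:17]1)c(=O)[nH]c(N)[n:11]2`. Each shows a rotation about the bond linking two aromatic rings, by way of the flat form. What is alike at the moving part? In both drawings a single bond joins two aromatic rings, and each ring carries atoms on either flank of that bond. Both energies and geometries are those of the neural network potential OrbMol v2. What differs? In compound P the bond C8-C2 links carbon to carbon between two six-membered rings, while in compound Q the bond N14-C9 links a ring nitrogen of a five-membered ring to a carbon of a six-membered ring.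

Take compound P first, and set aside the far end of the molecule, the amide chain on the five-membered ring that ends in an amino acid, which sits away from the axis. Of the four atoms beside the axis of compound P, C4 bears a nitrogen substituent, C6 bears a hydrogen, C3 belongs to a fused ring and C1 bears a hydrogen. Which atoms meet as the ring goes through? In the flat form of compound P C4 lines up with C1, and C6 with C3. In the form it leaves the angle between the two ring planes of compound P is about 55°, at the saddle point 2°, in the form it reaches about 55°. Where C4 of compound P passes C1, N7···H1 closes to 2.05 Å at the saddle point. The group joined through N7-C4 of compound P turns as well. What does that cost? Numbers mean gas-phase electronic energy, measured from the first minimum. Going over the top takes a climb of 13.3 kcal/mol to the saddle point for compound P. A single starting conformer stands behind each barrier. The end of compound P lies at 0.0 kcal/mol against the start, which counts as level. The potential imitates ωB97M-V with def2-TZVPD.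

Now read compound Q the same way, leaving aside the sulfonyl group with its piperidine ring on the benzene ring and the amino group and carbonyl on the far six-membered ring. Of the four atoms beside the axis of compound Q, C13 belongs to a fused ring, C17 bears a hydrogen, C10 bears a methoxy group and C15 bears a hydrogen. Who passes whom here? Going through the plane brings C13 of compound Q past C15 and C17 past C10. The twist about N14-C9 of compound Q is about 50° in the form it leaves, 1° at the transition state and about 50° in the form it reaches. N14-C9 of compound Q is 1.42 Å in the form it leaves, 1.43 Å in the transition structure and 1.42 Å in the form it reaches. The torsion C13-N14-C9-C10 of compound Q measures 179° at the saddle. How tight do the two edges get? On the edge where C13 of compound Q faces C15, the closest contact at the saddle point is N11···H15 at 2.07 Å. Where C17 of compound Q passes C10, the nearest approach is H17···O12 at 2.03 Å. The angle N14-C9-C10 of compound Q reads 123° at the saddle point, against 120° in the form it leaves and 120° in the form it reaches. Here the step costs a barrier of 4.8 kcal/mol for compound Q. The end minus the start of compound Q comes to 0.3 kcal/mol, and the two count as level. Each molecule has a single computed transition state here, and more may exist. Set the two climbs side by side, and you have your answer. Compound P has the higher barrier, 8.5 kcal/mol above that of compound Q. Look back at the drawings once again: the atoms of the axis, the ring sizes and the outer groups all change from one to the other. These are different molecules, so a gap in barrier need not come from the axis alone.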